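`C[Si](C)(C)/[CH:8]=[CH:3]/[CH2:4][SiH2:7]C`

Notes from the drawing. C8 carries a trimethylsilyl group and one hydrogen, and a double bond joins it to C3, which carries one hydrogen. On the other side of C3 sits C4, a methylene carbon, and C4 holds Si7, which bears one methyl group and two hydrogens. Here is the reaction as drawn: `C[Si](C)(C)/[CH:8]=[CH:3]/[CH2:4][SiH2:7]C>>C[Si](C)(C)[C@H:8]([SiH2:7]C)[CH:3]=[CH2:4]`. The reactant is one open-chain molecule: three carbons in a row, C4, C3 and C8, with a silicon atom at each end of the row. Si7 changes carbons and travels to the far end of that row: Si7-C4 breaks, and Si7-C8 forms as the new bond. The double bond shifts with it: C3-C8 drops to a single bond and C4-C3 rises to a double bond. In the product, C8 is a stereocentre with four different groups: the trimethylsilyl group, Si7, one hydrogen and C3. C4 is now a terminal methylene end.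

The numbers of 51 reactions of our own computing, each, as drawn, a 1,3-silyl shift of an allylsilane, stand together on a card (a summary in numbers, counted over reactions of one class) of this reaction's class; without exception they start from an allylsilane with an (E) group at position 3 and one methyl group and two hydrogens on silicon. Electronic energies throughout, at ωB97M-V/def2-TZVP//B3LYP-D3(BJ)/def2-SVP in the gas phase; barriers are measured from the minimum at the reactant end of the path. 47.5 kcal/mol is the card's median barrier, and 43.3 kcal/mol to 50.6 kcal/mol holds eight of ten of its barriers. With each member left out in turn, the median of the others misses its barrier by 2.5 kcal/mol on the mean and comes within two kcal/mol for 53% of them. The estimate for this reaction is 47.5 kcal/mol: the median of the members beside it. 44.9 kcal/mol is the barrier from this reaction's own calculation. That lies inside the span of the card's middle eight tenths. At 2.6 kcal/mol too high, the estimate's miss is about as large as the card's mean error of 2.5 kcal/mol. At the saddle point, the card has Si7-C8 between 2.32 Å and 2.39 Å in eight of ten reactions and estimates 2.36 Å; calculated: 2.36 Å; the card has Si7-C4 between 2.34 Å and 2.46 Å in eight of ten reactions and estimates 2.42 Å; calculated: 2.36 Å.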